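What changes in the step `C[N:7]([SiH3:1])[C:9](OCc1ccccc1)=[O:2]>>C/[N:7]=[C:9](\OCc1ccccc1)[O:2][SiH3:1]`, and what margin belongs on a further step of its kind?

On the left, N7 bears three groups: a methyl group, the silyl group at Si1 and the carbonyl carbon C9. C9 carries the carbonyl oxygen O2 and, through a second oxygen, a benzyl group. The reactant is a benzyl carbamate with no hydrogen on its nitrogen, and neither side of the step carries a formal charge.

The step drawn here, read from left to right, is a 1,3-shift of a silyl group from nitrogen to oxygen.

On the product side a new bond, Si1-O2, stands, and Si1-N7 is gone. In the reactant Si1 has three hydrogens and N7 as its partners; in the product its fourth partner is O2. N7-C9, a single bond on the left, rises to a double bond on the right. C9-O2, a double bond on the left, drops to a single bond on the right. N7 ends with two partners, the methyl carbon and C9. The product is an imine at N7-C9 whose carbon bears two oxygens: O2, which carries the silyl group, and the oxygen of the benzyloxy group.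

Reaction energies are differences between the reactant and the product, each at its lowest located minimum; one set of geometries, optimised at B3LYP-D3(BJ)/def2-SVP, serves both levels; the energies are electronic, in the gas phase. The reaction energy of this step is 13.8 kcal/mol at B3LYP-D3(BJ)/def2-SVP, 12.0 kcal/mol at B3LYP-D3(BJ)/def2-TZVP: a shift of -1.8 kcal/mol. For this class (198 counted steps), the same change of level shifts the reaction energy by -1.7 kcal/mol in the median, by -2.3 kcal/mol to -1.5 kcal/mol in eight of ten; this step is among those counted and lies inside that span. With a further step of this class in hand, the reaction energy at B3LYP-D3(BJ)/def2-TZVP is estimated as the one at B3LYP-D3(BJ)/def2-SVP less 1.7 kcal/mol, give or take 0.6 kcal/mol, that span's farthest reach from its median; what the margin covers is the shift's spread among the counted steps, not the error of either level. On this step: 13.8 kcal/mol less 1.7 kcal/mol gives 12.1 kcal/mol, against 12.0 kcal/mol at B3LYP-D3(BJ)/def2-TZVP, 0.1 kcal/mol away, inside the margin.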